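Two bonds have to be made in `O=[C:1]=[CH2:6].CC(C)(C(F)(F)F)[C:3]#[CH:5]>>CC(C)(C(F)(F)F)[C:3]1=[CH:5][C:1](=O)[CH2:6]1`, C6-C3 and C1-C5, and two have to lose order: C6-C1 drops to a single bond, and C5-C3 passes from a triple to a double bond. As drawn, from left to right, this step is a [2+2] cycloaddition of a ketene with an alkyne to a cyclobutenone. The ketene `[CH2:6]=[C:1]=O` has two carbons and one oxygen in an unbranched row, joined by two adjacent double bonds. C1 is the central atom of that row: it is doubly bonded to oxygen on one side and to C6 on the other, and it carries no hydrogen. C6 is the methylene end, with two hydrogens and no other substituent. The alkyne `[CH:5]#[C:3]C(C)(C)C(F)(F)F` is terminal. C5 is its open end and carries one hydrogen. C3 is the inner alkyne carbon and carries no hydrogen; its one substituent is a quaternary carbon bearing two methyl groups and a trifluoromethyl group. None of the bonds inside that substituent changes, and the carbon-oxygen double bond at C1 is drawn on both sides of the reaction. Each new bond joins an atom of the ketene to an atom of the alkyne: the methylene end C6 bonds to the substituted carbon C3, and the central carbon C1 bonds to the hydrogen-bearing carbon C5. No hydrogen changes its carbon. The product `CC(C)([C:3]1=[CH:5][C:1](=O)[CH2:6]1)C(F)(F)F` has a new four-membered carbocycle, in the sequence C1, C5, C3, C6, with a double bond between C3 and C5; C1 bears the ketone oxygen, C5 one hydrogen, C6 two hydrogens, and C3 the quaternary carbon. Barriers from the separated molecules, in electronic energy, in the gas phase, on geometries optimised at B3LYP-D3(BJ)/def2-SVP. 22.6 kcal/mol at B3LYP-D3(BJ)/def2-SVP, 30.4 kcal/mol at ωB97M-V/def2-TZVP: this step's barrier moves by +7.8 kcal/mol between the two. That move has a median of +6.7 kcal/mol in its class (51 steps computed alike) and runs from +5.7 kcal/mol to +7.8 kcal/mol in eight of ten: this step lies at the upper edge of that span. A next step of this class computed alike: its barrier at B3LYP-D3(BJ)/def2-SVP plus the class's median, give or take 1.1 kcal/mol, is what to expect at ωB97M-V/def2-TZVP: it held in eight of ten or more of these steps. On this step itself 22.6 kcal/mol with the median added gives 29.3 kcal/mol, 1.1 kcal/mol from the 30.4 kcal/mol at ωB97M-V/def2-TZVP: within that allowance; with nothing added the two barriers lie 7.8 kcal/mol apart; this step is one of the 51 steps counted.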